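`CC(C)/[CH:3]=[S+:6]/[O-:5].C/[CH:9]=[CH:2]\OC(F)(F)F>>CC(C)[C@H:3]1[S:6][O:5][C@H:2](OC(F)(F)F)[C@@H:9]1C`

`CC(C)/[CH:3]=[S+:6]/[O-:5].C/[CH:9]=[CH:2]\C(F)(F)F>>CC(C)[C@H:3]1[S:6][O:5][C@H:2](C(F)(F)F)[C@@H:9]1C`

The pair shown is made of two reactions of a single class: from left to right as drawn, a 1,3-dipolar cycloaddition of a sulfine (a thiocarbonyl oxide) to an alkene each time.

Both reactions start from the same sulfine on the left-hand side: C3, which bears an isopropyl group, is double-bonded to S6, and S6 carries O5, with a positive formal charge on S6 and a negative one on O5. Beside it stands an alkene, its double bond running between C9, which bears a methyl group, and C2. The right-hand side of each reaction is one neutral molecule, a ring of five atoms running C3, S6, O5, C2, C9 and back to C3. That ring holds two bonds that the left-hand side has not: C3-C9 forms, and O5-C2 forms. C3-S6 drops to a single bond, C9-C2 drops to a single bond, and the two formal charges are gone. The one change from member to member is the group on C2. The trifluoromethoxy member has it joined to C2 through its oxygen, the trifluoromethyl member through its carbon. On the left that group sits on a carbon of the alkene double bond; on the right it sits on the ring carbon bonded to O5 and C9. Either way, it stands directly on an atom whose bonds change.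

The four numbers rest on the structures optimised at B3LYP-D3(BJ)/def2-SVP; either member's reaction energy is a difference between the separate, relaxed molecules of the two sides: right-hand side less left-hand side; neither the kind of energy nor the medium changes: each number is an electronic reaction energy in the gas phase; two reaction energies within 1.0 kcal/mol of each other are too close to call; otherwise the more negative one is named as the lower.

The reaction energies at B3LYP-D3(BJ)/def2-SVP are -50.2 kcal/mol (the trifluoromethoxy member) and -44.6 kcal/mol (the trifluoromethyl member): the trifluoromethoxy member is lower in reaction energy by 5.6 kcal/mol.

At ωB97M-V/def2-TZVP the trifluoromethoxy member shows a reaction energy of -41.0 kcal/mol, the trifluoromethyl member one of -34.3 kcal/mol; the trifluoromethoxy member's reaction energy is the lower of the two, by 6.7 kcal/mol.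

On paper, the trifluoromethyl member's reaction forwards and the trifluoromethoxy member's backwards add up to an exchange, whose energy is the trifluoromethyl member's reaction energy less the trifluoromethoxy member's.

Between B3LYP-D3(BJ)/def2-SVP and ωB97M-V/def2-TZVP the shifts in reaction energy are +9.2 kcal/mol for the trifluoromethoxy member, +10.3 kcal/mol for the trifluoromethyl member: the difference goes from +5.6 kcal/mol to +6.7 kcal/mol, a change of 1.1 kcal/mol.

For this class the count runs over 480 pairs, which draw on 376 reactions: 0.8 kcal/mol is the median size of a difference's change, 8.2 kcal/mol that of a reaction energy's shift; in eight pairs out of ten the change is 1.7 kcal/mol or less; 374 pairs can be ranked at B3LYP-D3(BJ)/def2-SVP, and at ωB97M-V/def2-TZVP the ranking is unchanged in 318, reversed in 3 and lost, as too close, in 53; that count includes this pair.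

For one more pair from the class, estimate the difference at ωB97M-V/def2-TZVP by the one at B3LYP-D3(BJ)/def2-SVP; eight times out of ten the two lie within 1.7 kcal/mol; the lower member stays the lower in 318 of 374 pairs that can be ranked; single reaction energies are shifted at least twice as much, 8.2 kcal/mol against 0.8 kcal/mol in the median; what is measured is the change of level, not the error of either level.

This pair's own difference changes by 1.1 kcal/mol between the two settings, within the rule's 1.7 kcal/mol; and the trifluoromethoxy member keeps the lower reaction energy from B3LYP-D3(BJ)/def2-SVP to ωB97M-V/def2-TZVP.

How often such an estimate holds was counted on some computed cases of the class; for further cases it may hold less often.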